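The bonds to be made and broken stand in the drawing, and the drawing is the only thing here to take at its word: `C[C:1]#[N+:3][CH2-:6].FC(F)(F)[C:4]1=[CH:2]CCCC1>>C[C:1]1=[N:3][CH2:6][C@:4]2(C(F)(F)F)CCCC[C@H:2]12`. C1-C2 forms and C6-C4 forms. C2-C4 drops to a single bond, and C1-N3 drops from a triple to a double bond. No bond is drawn as breaking outright.

Count the atoms before believing that. In the nitrile ylide, C1 carries a methyl group and a triple bond to N3; N3 bears the positive charge and is joined to C6, a methylene end with the negative charge. In the alkene, C4 carries the trifluoromethyl group, C2 carries one hydrogen, and a double bond joins the two. That alkene is a six-membered ring with one double bond. The product keeps that ring and adds a new one, made of C1, N3, C6, C4 and C2. C1 is bonded to C2 and C6 to C4 there, so the new ring closes with N3 between C1 and C6. In the product C4 still holds the trifluoromethyl group and C1 the methyl group. That much anyone can check with a pencil.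

As drawn, from left to right, this step is a 1,3-dipolar cycloaddition of a nitrile ylide to an alkene.

What the drawing leaves open is a matter of distances and heights, and those have to come from the calculation. Here the level is B3LYP-D3(BJ)/def2-SVP in the gas phase, energies are told in electronic energy and a barrier is measured from the complex of the two partners, save where something else is named. The bond orders are of Wiberg's kind, in the IAO basis.

How far apart are C1 and C2, and C6 and C4, at a point on the climb? At 26% of the stretch of the path in which the bonds change, the electronic energy at B3LYP-D3(BJ)/def2-SVP in the gas phase is 8.8 kcal/mol above the complex of the two partners, with C1-C2 at 2.52 Å (bond order 0.14), C6-C4 at 2.75 Å (0.10).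

How high is the top of the path? The calculation sets it at a barrier of 10.2 kcal/mol in electronic energy above the complex of the two partners at B3LYP-D3(BJ)/def2-SVP in the gas phase. Beside it stands a barrier of 11.5 kcal/mol in electronic energy above the complex of the two partners at ωB97M-V/def2-TZVP//B3LYP-D3(BJ)/def2-SVP in the gas phase.

And where on the stretch does that top lie? 41% of the stretch of the path in which the bonds change lies before the transition state.

How far have the bond changes come at that spot? Judged by how far the bond changes have come at the transition state, 24% on average (under 40% early, over 60% late), the transition state is early; the per cent of the stretch says where it lies on the way, which is another measure.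

The path has a single stage.

And on the other side of the top, where do C1-C2 and C6-C4 stand? At 97% of the stretch of the path in which the bonds change, the electronic energy at B3LYP-D3(BJ)/def2-SVP in the gas phase is 40.9 kcal/mol below the complex of the two partners, with C1-C2 at 1.69 Å (bond order 0.92), C6-C4 at 1.74 Å (0.89).

The point at 97% of that stretch is not the path's end: its energy stands 21.6 kcal/mol above the minimum at the product end of the path. The calculation gives a -62.5 kcal/mol reaction energy in electronic energy between the minima at the two ends of the path at B3LYP-D3(BJ)/def2-SVP in the gas phase. With the geometries unchanged, a better level, ωB97M-V/def2-TZVP, gives this step a reaction energy of -71.4 kcal/mol.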